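Notes to self on one step, `C#[C:8][CH2:6]O[C:3](O)=[O:7]>>C#[C:8][O:7][C@:3]1(O)O[CH2:6]1`. Read the drawing before anything else. The reactant `C#[C:8][CH2:6]O[C:3](=[O:7])O` has a methylene carbon, C6, sitting between an alkyne carbon, C8, and an ether oxygen. That oxygen is bonded to C3, and C3 carries a hydroxyl group and the double-bonded oxygen O7. The other alkyne carbon is terminal and bears a hydrogen. In the product `C#[C:8][O:7][C@@:3]1(O)[CH2:6]O1`, C3, C6 and the ether oxygen make a three-membered ring, C3 keeps its hydroxyl group, and the ethynyl group hangs on O7.

Bookkeeping from the two drawings. C6-C3 forms. C8-O7 forms. C6-C8 breaks. C3-O7 drops to a single bond. The four reacting atoms C6, C8, O7 and C3 make up a ring of four atoms at the saddle point.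

What would one expect from the structures alone? The forecaster reasoned that breaking a single bond between a saturated carbon and an alkyne carbon should be costly. It reasoned that a linear alkynyl group would be a poor migrating group. The forecaster thought that O7 would be a weak nucleophile toward the alkyne, and that C3 would be a reluctant partner for a new carbon-carbon bond. It also expected the closing of the small ring to demand a pinched angle at the ether oxygen. The forecaster concluded that the barrier should be very high. Of the two forming bonds, the forecaster expected C8-O7 to be the more advanced, and it reasoned that an oxygen lone pair could begin bonding at long distance while the ring closure would be kept back by that angle. The forecaster pictured both contacts as long partial bonds, and it expected C6-C3 to be the longer one.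

Now the geometry of the saddle point. The calculation gives 2.00 Å for C6-C3 and 1.36 Å for C8-O7 and 2.24 Å for C6-C8 at the transition state. On the ring-closing contact: the forecast of 2.10 Å for C6-C3 came out 0.10 Å too long, which counts as a hit. On the oxygen contact: the forecast of 1.85 Å for C8-O7 came out 0.49 Å too long.

How far has each bond come? A definition for later use: by bond order is meant the Wiberg bond order in the IAO basis, by charge the IAO charge, at B3LYP-D3(BJ)/def2-SVP on the data set's geometries. The calculation gives C8-O7 with a bond order of 0.96 at the transition state and C6-C3 with a bond order of 0.29. For the bond that breaks it gives C6-C8 with a bond order of 0.28, and for the former carbonyl bond C3-O7 with a bond order of 1.07. As shares of the change: C8-O7 stands at 88% of its change in bond order, and C6-C3 stands at 33% of its change in bond order. For the third bond, C6-C8 stands at 74% of its change in bond order. On the two forming bonds: the blind forecast that C8-O7 would be further along than C6-C3 at the transition state holds: at the transition state, C8-O7 is further along than C6-C3. On the two bonds at the methylene carbon: at the transition state, C6-C8 is further along than C6-C3. Where does the charge sit on that carbon and its partner? The calculation finds C6 with a charge of -0.34 e at the transition state and C3 with a charge of 0.65 e. As an overall placement, on average the three forming and breaking bonds stand at 65% of their change in bond order, and this is a late transition state.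

Only now the energies. Convention for these notes: energies are given in electronic energy at B3LYP-D3/TZVP in the gas phase, unless something else is named, and a barrier is counted from the reactant as the data set optimised it on its own. The saddle point and the energies, at B3LYP-D3/TZVP, come from the RGD1 data set, which assigned the saddle point to this reaction with a trained classifier and reports no path followed from it at a DFT level; ours, on the data set's geometries, are the bond orders and charges, at B3LYP-D3(BJ)/def2-SVP. The calculation gives a barrier in electronic energy at B3LYP-D3/TZVP in the gas phase (above the reactant as the data set optimised it on its own) that comes to 119.3 kcal/mol. On the height: the blind forecast of 66.0 kcal/mol for the barrier in electronic energy at B3LYP-D3/TZVP in the gas phase (above the reactant as the data set optimised it on its own) came out 53.3 kcal/mol too low. Comparing the two sides, the calculation gives a reaction energy of 56.1 kcal/mol in electronic energy at B3LYP-D3/TZVP in the gas phase (between the molecules of the two sides, each as the data set optimised it on its own). For the way back it gives a reverse barrier in electronic energy at B3LYP-D3/TZVP in the gas phase (above the product as the data set optimised it on its own) that comes to 63.2 kcal/mol.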